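In `C[CH3:6].[H]/N=[CH:3]\[N:5](N)N>>[H]/N=[CH:3]\[CH2:6]C.N[NH:5]N`, C6-C3 and H6-N5 have to be made, while C6-H6 and N5-C3 have to be broken. This step is classed by the bonds that change in it: a carbon-carbon bond forms, a hydrogen-nitrogen bond forms, a carbon-hydrogen bond breaks and a carbon-nitrogen bond breaks; the other members are steps that start from two molecules, taken from a public data set and computed anew, that share this pattern. The sorting looks at the changing bonds and at which of them share an atom, at nothing beyond in the molecules; the members hold up to 10 non-hydrogen atoms. One reactant is ethane, two carbons joined by a single bond. One of these carbons is C6, which bears a methyl group and three hydrogens, and H6 is one of those three. The other reactant is an open chain built around C3. This carbon bears one hydrogen, a double bond to an unlabelled imine nitrogen, and a single bond to N5. The imine nitrogen carries one hydrogen, drawn on the same side of the double bond as N5. Besides C3, N5 bears two amino groups and no hydrogen. Neither reactant carries a formal charge, and neither contains a ring. The bonds that break lie in different molecules, C6-H6 in ethane and N5-C3 in its partner. Each forming bond joins an atom of one molecule to an atom of the other. At the saddle point, C6, H6, N5 and C3 form a ring of four atoms. The step gives two molecules. In one, C3 bears an ethyl group through the new C6-C3 bond, and C6 is now a methylene carbon. In the other, the new H6-N5 bond places a hydrogen on N5, the middle atom of a chain of three nitrogens. One level throughout, B3LYP-D3(BJ)/def2-SVP, geometries and harmonic frequencies included; 298.15 K, ideal gases at 1 atm each; in this class two molecules meet at the saddle point; each barrier is taken from the separated molecules. From electronic to Gibbs free energy a barrier adds three changes: zero-point energy, thermal enthalpy, and entropy times minus the temperature. This step's barrier: 82.0 kcal/mol in electronic energy, 90.3 kcal/mol in free energy; the correction is +8.3 kcal/mol. The entropy term alone comes to +10.7 kcal/mol: at the saddle point two molecules move as one unit, and free motion has turned into vibration. The class is counted over 130 steps: their median correction is +9.7 kcal/mol, and four in five of them fall between +8.3 kcal/mol and +11.2 kcal/mol; the step told here lies at the lower end of that range. The rule to carry over: electronic barrier plus 9.7 kcal/mol gives the barrier in free energy, within 1.5 kcal/mol for at least four in five counted steps. For this step the sum is 91.7 kcal/mol, the computed barrier 90.3 kcal/mol: a gap of 1.4 kcal/mol, inside the margin.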